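What does the step `O=[CH:3][CH2:2]O.C/[CH:4]=[N:8]\O>>C[C@@H:4]([N:8](O)[CH:3]=O)[CH2:2]O` do to its bonds, and where does its barrier stand among the steps of its class? In glycolaldehyde, `O=[CH:3][CH2:2]O`, C3 is the carbonyl carbon and bears one hydrogen, and the methylene carbon C2 next to it bears a hydroxyl group. In the oxime of acetaldehyde, `C/[CH:4]=[N:8]\O`, C4 bears a methyl group and one hydrogen, and N8, doubly bonded to C4, bears a hydroxyl group. In this step a carbon-carbon bond forms, a carbon-nitrogen bond forms, a carbon-carbon bond breaks and a carbon-nitrogen double bond becomes a single bond; the steps of its class, steps that start from two molecules, taken from a public data set and computed anew, all share this pattern of bonds between the same elements. For the class it counts which bonds change and which of them share an atom, nothing else in the molecules; no member has more than 10 non-hydrogen atoms. Each molecule brings one reacting bond: C2-C3 lies in the aldehyde and C4-N8 in the oxime. C2-C3 breaks, which parts the methylene carbon from the carbonyl carbon. C2-C4 forms between the methylene carbon and the oxime carbon, and C3-N8 forms between the carbonyl carbon and the oxime nitrogen. C4-N8 drops to a single bond. At the saddle point, C2, C3, N8 and C4 form a ring of four atoms. The product `C[C@H:4]([CH2:2]O)[N:8](O)[CH:3]=O` is a formamide: N8 now bears C3 as a formyl group, and C4, a stereocentre, now bears C2 as a hydroxymethyl group. Barriers from the separated molecules, in electronic energy, in the gas phase, on geometries optimised at B3LYP-D3(BJ)/def2-SVP. Between B3LYP-D3(BJ)/def2-SVP and ωB97M-V/def2-TZVP this step's barrier moves by +6.5 kcal/mol: from 57.7 kcal/mol to 64.2 kcal/mol. Its class, 44 steps computed alike, has a median of +5.5 kcal/mol for that change, with eight of ten from +3.4 kcal/mol to +7.5 kcal/mol: this step lies inside that span. What to allow for on a next step of this class computed alike: 2.1 kcal/mol around the barrier at B3LYP-D3(BJ)/def2-SVP with the class's median added, as in eight of ten or more of these steps. Taken as it is, this step's barrier at B3LYP-D3(BJ)/def2-SVP misses the one at ωB97M-V/def2-TZVP by 6.5 kcal/mol; the sum with the median, 63.2 kcal/mol, is 1.0 kcal/mol off, within the allowance. The 44 steps counted include this step.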